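Student: How would I estimate, from the drawing alone, what the transition state of this rearrangement looks like and how high it lies?

Let us go through it with a forecast that was made from the structures only. The forecaster thought at once of a sigmatropic shift of an allyl vinyl ether. Here is what the drawing says. The reactant `N#CC/[CH:8]=[CH:3]\[CH2:9][O:1][CH:2]=[CH2:6]` carries a vinyl group, C2 and C6, on the oxygen O1. On the other side of O1 sits the methylene C9, then the double bond between C3 and C8. In the product `N#CC[C@@H:8]([CH2:6][CH:2]=[O:1])[CH:3]=[CH2:9]` the bond C6-C8 is new and O1-C9 is lost. C2-O1 rises to a double bond, which gives the aldehyde. C9-C3 rises to a double bond as well, which gives the terminal vinyl group. C6-C2 drops to a single bond, and C3-C8 drops to a single bond. The six atoms C6, C2, O1, C9, C3 and C8 close a ring at the transition state, in the chair shape.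

Now to the reasoning of the forecast. The forecaster reasoned that the cyanomethyl group on C8 stands cis on the double bond and would have to take an axial-like place in the chair. It thought that this would cost some energy compared with an ether that bears no substituent. The forecaster judged that the cyano group is too remote to stabilise developing partial charges much. The oxygen was expected to help in its usual way, through a polarised and somewhat dissociative array. From this the forecaster concluded that the barrier should lie somewhat above that of the parent system.

For the geometry, the forecaster expected the carbon-oxygen bond to be breaking in advance of the making of the carbon-carbon bond. The forming distance should therefore be the longer of the two, and the forecaster thought that the axial cyanomethyl group would stretch it a little further. Both bonds were expected to stand roughly midway between their reactant and product values, so the forecaster guessed a central transition state.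

Now the calculation, beginning with the geometry. The new bond ends as C6-C8 measuring 1.55 Å at the product end of the path. The optimised saddle point has C6-C8 measuring 2.36 Å at the transition state. On this distance, the forecast of 2.30 Å for C6-C8 came out 0.06 Å too short, which counts as a hit.

The ether bond starts as O1-C9 measuring 1.42 Å at the reactant end of the path. At the top of the path the structure shows O1-C9 measuring 1.91 Å at the transition state. The forecast of 1.95 Å for O1-C9 came out 0.04 Å too long, which counts as a hit.

Distances are one way to look at a bond, and bond orders are another. A word on what these mean: bond orders are Wiberg bond orders in the IAO basis and charges are IAO charges, at B3LYP-D3(BJ)/def2-SVP. In these terms, C6-C8 has covered 31% of the way to its product bond order at the transition state, and O1-C9 has covered 54% of the way to its product bond order. The calculation also states that at the transition state, C6-C8 is less advanced than O1-C9. As for the pair, on average the two forming and breaking bonds stand at 42% of their change in bond order at the transition state. Regarding where the saddle point lies on the path: the blind forecast that the transition state would be central holds: the saddle point is central.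

What remains is your second question, the height. The convention comes in here: energies are given in electronic energy at PBE0-D3(BJ)/def2-TZVP//B3LYP-D3(BJ)/def2-SVP in the gas phase, unless something else is named, and a barrier is counted from the reactant at its lowest located minimum. Across the methods that were tried, on the geometries optimised at B3LYP-D3(BJ)/def2-SVP, the saddle point's and those of the minima on both sides, the barrier in electronic energy above the reactant at its lowest located minimum in the gas phase comes to 27.8 kcal/mol at B3LYP-D3(BJ)/def2-SVP, 26.1 kcal/mol at B3LYP-D3(BJ)/6-31G(d), 33.3 kcal/mol at ωB97M-V/def2-TZVP, 34.7 kcal/mol at ωB97X-D/def2-SVP and 29.6 kcal/mol at PBE0-D3(BJ)/def2-TZVP. For the height of the barrier, then, the blind forecast of 30.0 kcal/mol for the barrier in electronic energy above the reactant at its lowest located minimum at PBE0-D3(BJ)/def2-TZVP//B3LYP-D3(BJ)/def2-SVP in the gas phase came out 0.4 kcal/mol too high, which counts as a hit.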